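I start with what sits on the reacting atoms in this drawing: `C[C:2][Cl:1].Cc1ccc([SiH:3](C)C)cc1>>Cc1ccc([Si:3](C)(C)[C@@H:2](C)[Cl:1])cc1`. As drawn, from left to right, this step is an insertion of a singlet carbene into the Si-H bond of a hydrosilane. The carbene is `C[C:2][Cl:1]`: its carbon C2 carries a methyl group and the chlorine Cl1, has no hydrogen of its own, and is drawn with two bonds. The hydrosilane is `Cc1ccc([SiH:3](C)C)cc1`: its silicon Si3 holds the hydrogen H3, two methyl groups and a para-tolyl ring, which is a benzene ring with a methyl group on the carbon opposite the silicon. The right side is one molecule, `Cc1ccc([Si:3](C)(C)[C@@H:2](C)[Cl:1])cc1`, a silane with a chloroethyl group on silicon, and the atoms of the carbene make up that group. Two bonds are new there, C2-Si3 and C2-H3, and both end at C2. One bond is gone, Si3-H3. H3 has changed partners, from silicon on the left to carbon on the right, and C2 now stands where H3 stood on Si3. C2 is drawn with four bonds on the right, to four different groups, and the drawing gives this new stereocentre one definite handedness. The left side has no stereocentre at either reacting atom. The geometries, the harmonic frequencies and the energies all come from one level, B3LYP-D3(BJ)/def2-SVP in the gas phase; both reaction energies are differences between the separate, relaxed molecules of the two sides, product side less reactant side; in this class two molecules become one. In electronic energy the reaction energy is -95.6 kcal/mol, with zero-point energy -90.0 kcal/mol: this step's correction comes to +5.6 kcal/mol. Zero-point energy is what vibrations hold even at absolute zero; two molecules end as one, so free motion has turned into further vibrations, and the product side holds more zero-point energy. Over 22,029 computed steps of every class in which two molecules become one (up to 28 non-hydrogen atoms), the corrections have their median at +4.5 kcal/mol; +3.4 kcal/mol to +5.6 kcal/mol holds four in five; for a step whose class is not counted, that gives: electronic reaction energy plus 4.5 kcal/mol, margin 1.1 kcal/mol. That count is mostly of cycloadditions, though, and a whole class of any kind can lie outside its margin. +5.0 kcal/mol is the median correction of 39 counted steps of this one class; four in five of them lie from +4.4 kcal/mol to +5.6 kcal/mol; this step lies at the upper end of that range. The class's rule gives a further step's reaction energy with zero-point energy as its electronic reaction energy plus 5.0 kcal/mol, give or take 0.6 kcal/mol, that range's farthest reach from its median; the margins told here describe the correction's spread, not the reaction energy's accuracy. For this step the count of molecules alone leads to -91.1 kcal/mol, the calculation to -90.0 kcal/mol: a gap of 1.1 kcal/mol, inside the count's margin of 1.1 kcal/mol. The class's rule on this step: -95.6 kcal/mol plus 5.0 kcal/mol gives -90.6 kcal/mol, 0.6 kcal/mol from the computed -90.0 kcal/mol, inside the class's margin of 0.6 kcal/mol; of the two the class's rule lands nearer.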